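`N#CC[C:4]1(CC#N)[N:9]=[N:7][C:2]2(CCCC2)[S:5]1`

Let me look at the ring. It has five atoms: C4, N9, N7, C2 and S5. C4 carries two arms, each a methylene group ending in a cyano group. C2 is shared with a cyclopentane ring, so it is a spiro centre. S5 bridges C4 and C2, and N9 and N7 are joined by a double bond. Here is the step as drawn: `N#CC[C:4]1(CC#N)[N:9]=[N:7][C:2]2(CCCC2)[S:5]1>>N#CC[C:4](CC#N)=[S+:5][C-:2]1CCCC1.[N:9]#[N:7]`.

As drawn, from left to right, this step is a loss of dinitrogen from a 2,5-dihydro-1,3,4-thiadiazole to a reactive thiocarbonyl ylide, which goes on to a thiirane in the Barton-Kellogg olefination.

Now the bookkeeping. C4-N9 breaks. N7-C2 breaks. N9-N7 rises to a triple bond, and N9 and N7 leave as dinitrogen. C4-S5 rises to a double bond. The formal charges are drawn too: plus on S5, minus on C2. That much I can read off. The height of the pass I cannot. How high is the barrier of this step? What happens to that figure when I change the kind of energy, then the method, then the surroundings? One saddle point can carry several correct figures, so I take them one at a time.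

I fix my starting point now. The setting, unless another is named: electronic energy, ωB97M-V/def2-TZVP//B3LYP-D3(BJ)/def2-SVP, the gas phase, with a barrier measured from the reactant at its lowest located minimum. The step has a barrier of 34.4 kcal/mol above the reactant at its lowest located minimum, in electronic energy at ωB97M-V/def2-TZVP//B3LYP-D3(BJ)/def2-SVP in the gas phase.

Now I walk through the kinds of energy. With zero-point energy included, the saddle point sits at a barrier of 31.8 kcal/mol above the reactant at its lowest located minimum, in electronic energy with zero-point energy at ωB97M-V/def2-TZVP//B3LYP-D3(BJ)/def2-SVP in the gas phase. Enthalpy is next, with a barrier of 32.2 kcal/mol above the reactant at its lowest located minimum, in enthalpy at ωB97M-V/def2-TZVP//B3LYP-D3(BJ)/def2-SVP in the gas phase. Free energy comes after that, and I note a barrier of 31.2 kcal/mol above the reactant at its lowest located minimum, in free energy (harmonic, 1 atm) at ωB97M-V/def2-TZVP//B3LYP-D3(BJ)/def2-SVP in the gas phase.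

Now the soft vibrations. Grimme's treatment places each vibration's entropy between that of a harmonic oscillator and that of a free rotor, the softer the vibration the closer to the rotor, while zero-point energy and enthalpy stay harmonic. With that treatment I write down a barrier of 31.4 kcal/mol above the reactant at its lowest located minimum, in free energy (low modes after Grimme, 1 atm) at ωB97M-V/def2-TZVP//B3LYP-D3(BJ)/def2-SVP in the gas phase.

The standard state is the last thing to change here. I switch it and note a barrier of 31.2 kcal/mol above the reactant at its lowest located minimum, in free energy (harmonic, 1 M) at ωB97M-V/def2-TZVP//B3LYP-D3(BJ)/def2-SVP in the gas phase.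

That finishes the kinds of energy. Now I hold the geometries fixed and swap the method. With the saddle point and the minima on both sides kept as optimised at B3LYP-D3(BJ)/def2-SVP, the barrier in electronic energy above the reactant at its lowest located minimum in the gas phase comes to 30.9 kcal/mol at B3LYP-D3(BJ)/def2-SVP, 36.5 kcal/mol at PBE0-D3(BJ)/def2-SVP, 38.8 kcal/mol at ωB97X-D/def2-SVP and 34.4 kcal/mol at ωB97M-V/def2-TZVP.

I set two of these against the level of the geometries. From B3LYP-D3(BJ)/def2-SVP to PBE0-D3(BJ)/def2-SVP//B3LYP-D3(BJ)/def2-SVP the barrier, counted from the reactant at its lowest located minimum, rises by 5.6 kcal/mol; both barriers are in electronic energy in the gas phase. From B3LYP-D3(BJ)/def2-SVP to ωB97X-D/def2-SVP//B3LYP-D3(BJ)/def2-SVP the barrier, counted from the reactant at its lowest located minimum, rises by 7.9 kcal/mol; both barriers are in electronic energy in the gas phase.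

Continuum solvent comes last. At B3LYP-D3(BJ)/def2-SVP, in electronic energy, the SMD (solvation model based on density) continuum model of acetonitrile in place of the gas phase moves the barrier, counted from the reactant at its lowest located minimum, by 0.5 kcal/mol: the two values count as about the same. Next, at B3LYP-D3(BJ)/def2-SVP, in electronic energy, the SMD (solvation model based on density) continuum model of toluene in place of the gas phase moves the barrier, counted from the reactant at its lowest located minimum, by 0.3 kcal/mol: the two values count as about the same.

Where does the step lead? The path ends with a 9.0 kcal/mol reaction energy between the minima at the two ends of the path, in electronic energy at ωB97M-V/def2-TZVP//B3LYP-D3(BJ)/def2-SVP in the gas phase.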